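The bonds to be made and broken stand in the labels of `c1n([C:9](=[CH2:8])c2c(NCc3ccc(cc3)Cl)cccc2)cnc1.[N:2]([CH2:6])(C)C>>N(Cc1ccc(Cl)cc1)c1c(cccc1)[C:9]([CH2:8][CH2:6][N:2](C)C)n1cncc1`. One bond forms, C8-C6, and none breaks. C8-C9 becomes a single bond.

C8 is the methylene end of the double bond. C9 bears the benzene ring and the five-membered ring with two nitrogens, and C6 is the radical carbon, bonded to N2, which carries two methyl groups.

The drawing shows an attack of a carbon radical on the methylene end of a vinyl arene.

Is there one barrier for this step, or several? How high does each lie, in which kind of energy, and counted from where?

One case comes before the others: the measure is gas-phase electronic energy, from the separate molecules, save where noted. The origin of both geometries and energies is OrbMol v2 (a neural network potential). Computed this way, the step carries a 2.5 kcal/mol barrier in electronic energy above the isolated molecules. The barrier is that of a single initial conformer.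

What becomes of that figure in another kind of energy? Free energy is the next kind to place, with its low modes treated after Grimme. That treatment counts each vibration, for its disorder alone, as something between a plain oscillator and a free rotor, and the softer the vibration, the closer to the rotor. Free energy (1 atm, 298 K, Grimme's treatment of low modes) in place of electronic energy lifts the barrier from the isolated molecules by 14.1 kcal/mol. The step now carries a 16.6 kcal/mol barrier in free energy above the separated molecules.

From where is the barrier counted? Two molecules enter this step, the substrate and the dimethylaminomethyl radical, and that gives the count a second zero beside the two of them apart. That second zero gives a 10.0 kcal/mol barrier in electronic energy above the two partners' complex. The electronic barrier is 7.5 kcal/mol higher from the complex of the two partners than from the separate molecules. The same zero also gives a 10.7 kcal/mol barrier in free energy above the two partners' complex.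

Where does the step lead? In the product C8-C6 is a new bond and C9 carries the unpaired electron. The step has a reaction energy that comes to -16.5 kcal/mol in electronic energy from one end of the path to the other (the zero here is the complex, not the separated molecules). The potential was trained to match ωB97M-V/def2-TZVPD. A fit to DFT on similar steps raised the energy of the separated reactants by four tenths of a kcal/mol.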